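Start with the groups on and next to the reacting atoms, and read them off the reaction as drawn: `C/[CH:6]=[CH:1]/[CH:4]=[CH2:2].C=CC(=O)[CH:3]=[CH2:8]>>C=CC(=O)[C@H:3]1[C@H:6](C)[CH:1]=[CH:4][CH2:2][CH2:8]1`. As drawn, from left to right, this step is a Diels-Alder reaction.

On the left you have two molecules. One is the diene, an open chain of five carbons. Its double bonds are C1-C6 and C2-C4, and the single bond C4-C1 links them. What sits at the two ends of this diene? C6 carries a methyl group and one hydrogen, and C2 is a methylene end.

The other molecule is a ketone with a vinyl group on each side of its carbonyl carbon. Which vinyl group reacts? You want the one made of C3 and C8. C3 is bonded to the carbonyl carbon and carries one hydrogen, and C8 is a methylene end. The carbonyl group and the other vinyl group are drawn unchanged on the right.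

Now, which bonds change? Two bonds form: C2-C8 joins the two methylene ends, and C6-C3 joins the methyl-bearing carbon to the carbon next to the carbonyl group. C1-C6 drops to a single bond, C2-C4 drops to a single bond, and C8-C3 drops to a single bond. C4-C1 rises to a double bond. At the saddle point the reacting atoms form a ring of six atoms, and the shape is exo, with the carbonyl group s-cis to the reacting C8-C3 double bond.

What do you find new on the right? You find a cyclohexene ring with its double bond at C4-C1. On neighbouring ring carbons, C3 now bears the carbonyl group with its vinyl group, and C6 bears the methyl group.

On geometries from B3LYP-D3(BJ)/def2-SVP throughout: electronic energies in the gas phase, with barriers from the separated molecules. This step's barrier is 7.8 kcal/mol at B3LYP-D3(BJ)/def2-SVP and 15.2 kcal/mol at ωB97M-V/def2-TZVP: it moves by +7.4 kcal/mol. Among the 3,831 steps of its class computed alike the median move is +6.7 kcal/mol; between +4.2 kcal/mol and +8.0 kcal/mol lie eight of ten: this step lies inside that span. The barrier at B3LYP-D3(BJ)/def2-SVP with the class's median added came within 2.5 kcal/mol of the barrier at ωB97M-V/def2-TZVP in eight of ten or more of these steps: allow for as much on a next step of the class. For this step too the sum came within the allowance: 14.5 kcal/mol, 0.7 kcal/mol from its barrier at ωB97M-V/def2-TZVP.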